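What sits on the reacting atoms? In `CC[C:9]#[N+:4][N-:6]C` an ethyl group stands on C9 and a methyl group on N6, while N4 between them bears no group. N4 has the formal positive charge, N6 has the formal negative charge, and C9 is triply bonded to N4. In `C=[C:7]=[CH2:5]` three carbons form a chain joined by two double bonds: C7 is the central carbon, with no hydrogen on it, and C5 is one methylene end. The other methylene end bears no label.

What do the two partners make? The reaction as drawn is `CC[C:9]#[N+:4][N-:6]C.C=[C:7]=[CH2:5]>>C=[C:7]1[C:9](CC)=[N:4][N:6](C)[CH2:5]1`. The product has a ring of five atoms, and going round it one meets C7, C9, N4, N6 and C5.

Which bonds change? Two bonds form. C9-C7 joins the carbon with the ethyl group to the central carbon of the chain, and N6-C5 joins the nitrogen with the methyl group to the labelled methylene end. C9-N4 drops from a triple to a double bond, and C7-C5 drops to a single bond. The unlabelled methylene stays double-bonded to C7 and stands outside the ring. N4 and N6 carry no formal charge in the product.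

Where do the groups end up? The ethyl group stays on C9, next to C7 and its exocyclic double bond. The methyl group stays on N6, next to the ring methylene C5.

What shape does the saddle point have? Both new bonds are made in the same step, and at the transition state the reacting atoms form a ring of five atoms.

How high is the barrier on the way to this ring?

No structure was relaxed in a solvent: each number there rests on single points at the gas-phase geometries and is set against the gas phase; energies are electronic, at B3LYP-D3(BJ)/def2-SVP, the barrier counted from the complex of the two partners; 0.5 kcal/mol or less counts as about the same. The calculation gives the joining of the two partners a barrier of 10.9 kcal/mol in the gas phase.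

With the conductor-like model, acetonitrile raises the barrier by 0.1 kcal/mol; toluene leaves it unchanged to the tenth of a kcal/mol: both count as about the same as in the gas phase. With SMD, acetonitrile lowers the barrier by 0.1 kcal/mol; toluene raises it by 0.1 kcal/mol: both count as about the same as in the gas phase. For each solvent the two continuum models, the conductor-like one and SMD, give barriers within 0.5 kcal/mol of each other.

The charges are IAO charges. The labelled atoms are C9, N4 and N6 of the partner with the ethyl and methyl groups and C7 and C5 of the three-carbon chain; at them C9-C7 and N6-C5 form, C9-N4 drops to a double bond and C7-C5 drops to a single bond. At the transition state the labelled atoms bear 0.21 e less charge, signs aside, than at the reactant end of the path. In every 100 steps computed alike whose labelled atoms bear over 0.10 e less charge, signs aside, at the transition state, acetonitrile in the conductor-like model lowers the barrier in 31, raises it in 31 and leaves it about the same in 38: this step belongs to the 38 with about the same barrier; in SMD acetonitrile leaves this step's barrier about the same.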